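What bonds change when the two molecules of this reaction join, and how high is the barrier of the step?

As drawn, the reaction is `C[C:8]#[N+:1][O-:4].N#CC/[N:6]=[CH:2]/c1ccccc1>>C[C:8]1=[N:1][O:4][C@@H:2](c2ccccc2)[N:6]1CC#N`: a methyl group sits on C8, a phenyl group and one hydrogen sit on C2, and a cyanomethyl group sits on N6. As drawn, from left to right, this step is a 1,3-dipolar cycloaddition of a nitrile oxide to an imine.

The nitrile oxide offers a chain of three atoms: C8 is triply bonded to N1, N1 carries a formal positive charge, and O4, bonded to N1, carries a formal negative charge. The ends of this chain are C8 and O4. The imine offers two atoms, N6 and C2, joined by a double bond. C2 bears the phenyl ring directly, and N6 bears the methylene end of the cyanomethyl group. The cyano group at the end of that arm takes no part in any bond change, and the phenyl ring and the methyl group keep all their bonds.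

Two bonds form in this step: C8-N6 joins the carbon end of the nitrile oxide to the imine nitrogen, and O4-C2 joins the oxygen end to the imine carbon. At the saddle point the reacting atoms form a ring of five atoms. In the same step N6-C2 drops to a single bond, and C8-N1, a triple bond in the nitrile oxide, stands as a double bond in the product.

The product holds a new five-membered ring, and the formal charges on N1 and O4 are gone. C2 now bears O4, N6, the phenyl ring and one hydrogen, and it is a stereocentre, drawn with one configuration.

Counted from the separated molecules: electronic energies, gas phase, geometries from B3LYP-D3(BJ)/def2-SVP throughout. From B3LYP/def2-SVP to B3LYP-D3(BJ)/def2-SVP this step's barrier goes from 14.6 kcal/mol to 5.4 kcal/mol: by -9.2 kcal/mol. Its class, 50 steps computed alike, has a median of -7.6 kcal/mol for that change, with eight of ten from -9.2 kcal/mol to -5.6 kcal/mol: this step lies at the lower edge of that span. In eight of ten or more of these steps the class's median, added to the barrier at B3LYP/def2-SVP, gave the barrier at B3LYP-D3(BJ)/def2-SVP to within 2.0 kcal/mol: on a next step of the class computed alike allow for that much. This step's own sum, 7.0 kcal/mol, misses its barrier at B3LYP-D3(BJ)/def2-SVP by 1.6 kcal/mol: within the allowance; without the median added the miss is 9.2 kcal/mol; this step is itself among the 50 steps counted.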